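`C/[N:3]=[CH:2]/[O:6][C:4](C)=O>>C[N:3]([CH:2]=[O:6])[C:4](C)=O`

`C[C:4](=O)[O:6]/[CH:2]=[N:3]/c1ccccc1>>C[C:4](=O)[N:3](c1ccccc1)[CH:2]=[O:6]`

Taken from left to right as drawn, each of the two reactions is a Mumm rearrangement.

The single change between the two structures is the group on N3: a methyl group in the methyl member, a phenyl ring in the phenyl member. N3 is an atom whose bonds change, and the group stands directly on it, on the left-hand side and on the right-hand side of both reactions. On the left-hand side stands an open chain in which N3 is doubly bonded to C2. C2 carries one hydrogen and a single bond to O6, and O6 is singly bonded to C4, the carbonyl carbon of an acetyl group. On the right-hand side stands a nitrogen with three single bonds: to its methyl group or phenyl ring, to C2 and to C4. C2 is a formyl carbon there. In both reactions the right-hand side has a new bond, N3-C4, and the O6-C4 bond is lost. C2-O6 rises to a double bond, and C2-N3 drops to a single bond.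

Structures are not part of the comparison: reactants and products are those of B3LYP-D3(BJ)/def2-SVP, and so are the harmonic frequencies; for both members the reaction energy is taken between the reactant and the product, each at its lowest located minimum, right-hand side less left-hand side; lower means more negative or less positive, and a lower member is named only where the two differ by more than 1.0 kcal/mol; the four reaction energies are computed at B3LYP-D3(BJ)/def2-SVP for the gas phase; free energy is meant at 298.15 K, with each molecule as an ideal gas at 1 atm.

The methyl member has a reaction energy of -22.1 kcal/mol in electronic energy, the phenyl member one of -17.5 kcal/mol: a difference of 4.6 kcal/mol, and the methyl member lies lower.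

In free energy the methyl member shows a reaction energy of -20.1 kcal/mol, the phenyl member one of -16.8 kcal/mol; the difference comes to 3.3 kcal/mol, and the lower value belongs to the methyl member.

The difference, the phenyl member's reaction energy less the methyl member's, is what a formal exchange would cost or give: the phenyl member's reaction forwards together with the methyl member's backwards.

Between electronic energy and free energy the shifts in reaction energy are +2.0 kcal/mol for the methyl member, +0.7 kcal/mol for the phenyl member; the difference reads +4.6 kcal/mol in electronic energy and +3.3 kcal/mol in free energy and so changes by 1.3 kcal/mol.

For 141 counted pairs from 117 reactions of the class, one reaction energy shifts by 1.6 kcal/mol and a pair's difference by 0.6 kcal/mol (median sizes); in eight pairs out of ten the difference changes by 1.0 kcal/mol at most; of 100 pairs with a lower member in electronic energy, that member is still the lower in free energy in 95, the other one in none, and the call is too close in 5; the pairs counted for the class include this pair.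

For a pair of the class that was not counted, no correction is applied: the difference in electronic energy is taken over in free energy, and eight times out of ten that misses by 1.0 kcal/mol or less; the lower member stays the lower in 95 of 100 pairs that can be ranked; for a single reaction energy the median shift is 1.6 kcal/mol: at least twice a difference's 0.6 kcal/mol; what is measured is the change of the kind of energy, not the error of the harmonic treatment.

Carried over unchanged, this pair's difference would be off by 1.3 kcal/mol, outside the 1.0 kcal/mol allowed; and the methyl member keeps the lower reaction energy from electronic energy to free energy.

How often such an estimate holds was counted on some computed cases of the class; for further cases it may hold less often.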